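Question: in the step `c1ccc([C:1]#[N+:4][S-:7])cc1.C[C:9](C)=[CH2:5]>>C[C:9]1(C)[C:1](c2ccccc2)=[N:4][S:7][CH2:5]1`, which bonds change, where on the path does the transition state lie, and how high is it?

Answer: two bonds have to be made, C1-C9 and S7-C5, and no bond is drawn as breaking. Two further bonds change as drawn: C1-N4 goes from a triple bond to a double bond, and C9-C5 drops to a single bond.

In `[S-:7][N+:4]#[C:1]c1ccccc1` the carbon C1 carries the phenyl ring and is triply bonded to N4. N4 carries the positive charge and is bonded to S7, which carries the negative charge. C1, N4 and S7 form a chain with C1 and S7 at its ends. In `[CH2:5]=[C:9](C)C` the carbon C9 carries two methyl groups and is double-bonded to C5, a methylene end. C1 joins C9 and S7 joins C5, so a ring closes through N4. In `C[C:9]1(C)[CH2:5][S:7][N:4]=[C:1]1c1ccccc1` neither N4 nor S7 carries a formal charge: N4 is double-bonded to C1 and singly bonded to S7. C9 keeps both methyl groups, and C1 keeps the phenyl ring. The ring of this molecule has five members.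

The step drawn here, read from left to right, is a 1,3-dipolar cycloaddition of a nitrile sulfide to an alkene.

Here energies are given in electronic energy at B3LYP-D3(BJ)/def2-SVP in the gas phase and a barrier is counted from the complex of the two partners, unless something else is named. Likewise, the bond orders are of Wiberg's kind, in the IAO basis.

What are the distances C1-C9 and S7-C5, and the energy, at a point on the climb? 27% of the way along the stretch of the path in which the bonds change, the electronic energy at B3LYP-D3(BJ)/def2-SVP in the gas phase lies 16.4 kcal/mol above the complex of the two partners; C1-C9 measures 2.45 Å (bond order 0.16), S7-C5 measures 2.69 Å (0.20).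

Where does the transition state lie? The transition state lies at 39% of the stretch of the path in which the bonds change. How high does it stand? The climb to it comes out as a 17.8 kcal/mol barrier at B3LYP-D3(BJ)/def2-SVP in the gas phase, in electronic energy, above the complex of the two partners. Beside it stands a 19.9 kcal/mol barrier at ωB97M-V/def2-TZVP//B3LYP-D3(BJ)/def2-SVP in the gas phase, in electronic energy, above the complex of the two partners.

How far have the two forming bonds gone at the transition state? The two forming bonds have made 31% of their change in bond order at the transition state, on average: by that measure (under 40% early, over 60% late) it is early; where it lies on the way, in per cent of the stretch, is another measure. The path runs in one stage.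

Beyond the transition state, the atoms to look at are again C1 and C9, then S7 and C5. 97% of the way along the stretch of the path in which the bonds change, the electronic energy at B3LYP-D3(BJ)/def2-SVP in the gas phase lies 16.8 kcal/mol below the complex of the two partners; C1-C9 measures 1.62 Å (bond order 0.91), S7-C5 measures 2.10 Å (0.90). At 97% of that stretch the path is not yet at its end: the energy there lies 12.9 kcal/mol above the minimum at the product end of the path. The step as a whole has a -29.7 kcal/mol reaction energy at B3LYP-D3(BJ)/def2-SVP in the gas phase, in electronic energy, between the minima at the two ends of the path. With the geometries unchanged, a better level, ωB97M-V/def2-TZVP, gives this step a reaction energy of -40.6 kcal/mol.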